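Every bond stays in place across this step, and one drawing serves for both ends: `Cc1c(N2[C@@H](c3c(cc(Cl)cc3)C)c3c([n:6][c:5](-[c:4]4[c:2](ccn[cH:1]4)[O:9]C)[n:3]3[CH:8](C)C)C2=O)cc(cc1)Cl`. The lactam ring fused to the imidazole, the chloro-methylphenyl groups on its carbon and nitrogen, the isopropyl group and the methoxy group all keep their connections. The moving part is C4-C5, the bond that joins the pyridine ring at C4 to the imidazole ring at C5. No bond forms or breaks: this is a biaryl-type turn through the plane. Of the four atoms beside the axis, C2 bears a methoxy group, C1 bears a hydrogen, N3 bears a branched alkyl carbon and N6 is bare. Both geometries and energies were produced by OrbMol v2, a neural network potential. Going through the plane brings C2 past N6 and C1 past N3. The passage with C2 facing N3 was not computed.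

The forecaster, who had only the drawing and the motion, reasoned that the isopropyl group on N3 pushed the rings well out of line at the start, with O9 adding to the crowding and some conjugation across C4-C5 resisting a fully perpendicular shape. The forecaster took this passage as the less crowded of the two flat arrangements, because the methoxy group avoided the isopropyl group. The forecaster placed most of the cost at the meeting of H1 with the isopropyl group, whose methine hydrogen H8 probably pointed towards H1. That orientation, the forecaster reasoned, drove the methyl groups towards the fused ring and its aryl-bearing carbon, hemming the isopropyl group in on both sides. The forecaster assigned a smaller cost to O9 sitting against the lone pair of N6, an electrostatic repulsion with some splaying of the ring bonds. In the forecaster's view, regained conjugation returned only part of the total, and the forecaster committed to a moderate barrier.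

Now for the calculation, starting with the shape of the molecule. In the form it leaves the angle between the two ring planes is about 65°, at the transition state 6°, in the form it reaches about 60°. The forecast of 62° for the twist at the start was about 3° too narrow. The dihedral angle C2-C4-C5-N3 measures 173° at the saddle point. Next come the meetings the forecaster weighed. At the transition state, where C2 meets N6, O9···N6 is down to 2.58 Å. At the transition state, where C1 meets N3, H1···H8 is down to 1.73 Å. The turning bond and the ring angle beside it also take part. At the saddle point C4-C5 measures 1.49 Å; it is 1.47 Å in the form it leaves and 1.47 Å in the form it reaches. The angle C1-C4-C5 runs from 120° through 124° at the saddle to 120°. The potential was built to copy ωB97M-V with def2-TZVPD. That leaves the energy of the whole passage, the figure the forecaster committed to. Barriers start from the starting minimum, in gas-phase electronic energy. The calculation yields a barrier of 11.1 kcal/mol. The barrier is that of one starting conformer. The end lies at 0.0 kcal/mol against the start, which counts as level. On the barrier the forecaster said 9.0 kcal/mol, which is 2.1 kcal/mol too low.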